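Which bonds have to be made and broken in `C[C@@H:3]([O:2][CH:8]=[CH2:1])[C:7]#[C:5]c1ccccc1>>C[CH:3]=[C:7]=[C:5](c1ccccc1)[CH2:1][CH:8]=[O:2]`? One bond forms, C1-C5, and one breaks, O2-C3. As drawn, from left to right, this step is a propargyl Claisen-type [3,3]-sigmatropic rearrangement to an allene.

What is the starting molecule? `[CH2:1]=[CH:8][O:2][C@H:3](C)[C:7]#[C:5]c1ccccc1` is an ether, and O2 is its oxygen. On one side O2 carries a vinyl group: C8 is joined to O2, and C1 is the terminal methylene carbon. On the other side O2 carries C3, a saturated carbon that also bears one hydrogen, a methyl group and the alkyne carbon C7. The alkyne runs from C7 to C5. Read along the chain, the reacting atoms are C1, C8, O2, C3, C7 and C5: six atoms in an open chain, and its two ends, C1 and C5, are the atoms of the new bond.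

What is the product? In `C[CH:3]=[C:7]=[C:5]([CH2:1][CH:8]=[O:2])c1ccccc1`, the atoms C3, C7 and C5 make up an allene, while C8 and O2 make up an aldehyde group. C1 joins the two parts as a methylene group between C5 and C8.

What happens to the other bonds between the reacting atoms? C8-O2 rises to a double bond, and C3-C7 rises to a double bond. C1-C8 drops to a single bond, and C7-C5 drops from a triple bond to a double bond.

What do the reacting atoms bear? C5 bears a phenyl group, a ring of six carbons, and keeps it in the product, where C5 is an end of the allene. C3 bears the methyl group and its hydrogen, and keeps both at the other end of the allene. In the reactant C3 is drawn as a stereocentre. C7 bears no group beyond its two chain neighbours. C8 bears one hydrogen, which becomes the aldehyde hydrogen, and C1 bears two hydrogens. O2 goes from two carbon neighbours to one, and C5 goes from two neighbours to three.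

What do the six reacting atoms make at the saddle point? They form a ring of six atoms: C1, C5, C7, C3, O2 and C8.

Energies are electronic, at B3LYP-D3(BJ)/def2-SVP in the gas phase, counted from the minimum at the reactant end of the path; how far a bond has come means the share made of its change in Wiberg bond order between the path's two ends. 26.1 kcal/mol up to the saddle point, -20.2 kcal/mol from end to end of the path. The saddle point in numbers: C1-C5 2.31 Å (bond order 0.28) and O2-C3 1.91 Å (bond order 0.42).

The 120 steps of its class, computed alike, have a median of 38% for how far the two forming and breaking bonds have come at the saddle point, and eight of ten lie between 32% and 41%; here it is 41% on the mean: this step lies at the upper edge of that span. Halved at the median of their reaction energies, -24.9 kcal/mol, these steps show a median of 37% at the saddle points of the more downhill half and of 40% in the other half: in this class the bonds have come less far at the saddle points of the more downhill steps; this step is of the less downhill half. Beside two other classes computed alike, from the most downhill on, each with its median reaction energy and the median of how far the bonds have come at its saddle points: a 1,3-dipolar cycloaddition of an azide to an alkyne, 145 steps: -66.6 kcal/mol, 22%; this step's class, 120 steps: -24.9 kcal/mol, 38%; a [2+2] cycloreversion of a beta-lactam to an alkene and an isocyanate, 34 steps: +13.8 kcal/mol, 66%.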